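Bonds to track in `CO[C@@H:4]1[C:6](=O)[CH:2]=[C:3]1c1ccco1>>CO/[CH:4]=[C:3](/c1ccco1)[CH:2]=[C:6]=O`: C6-C4, C6-C2, C3-C4 and C2-C3. As drawn, from left to right, this step is an electrocyclic ring opening of a cyclobutenone to a vinylketene.

Start with the reactant, `CO[C@@H:4]1[C:6](=O)[CH:2]=[C:3]1c1ccco1`. It is a four-membered ring made entirely of carbon atoms, and it holds a carbonyl group and a double bond. Going round it, the atoms run C4, C6, C2, C3, then back to C4. C6 is the carbonyl carbon. C2 and C3 are the two alkene carbons, with C2 attached directly to C6. C4 closes the ring between C3 and C6, and it is the drawn stereocentre.

Now the groups at the reacting atoms. C4 bears a methoxy group and one hydrogen. C3 bears a furan ring, attached through the furan carbon next to the furan oxygen. C2 bears one hydrogen. C6 bears the carbonyl oxygen. The bond that goes, C6-C4, therefore joins the carbonyl carbon to the carbon with the methoxy group.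

Then the bond changes, one at a time. C6-C4 breaks, and this is the one bond on the list that breaks. C6-C2 rises to a double bond. C3-C4 rises to a double bond. C2-C3 drops to a single bond. That is the whole list of changes: the methoxy group and the furan ring keep their drawn connections throughout.

The product, `CO/[CH:4]=[C:3](\[CH:2]=[C:6]=O)c1ccco1`, is an open chain. Read from the methoxy end, it runs through C4, which now has its oxygen and one hydrogen as an alkene carbon, to C3, which still has the furan ring. From C3 it continues to C2, still with its one hydrogen, and ends at C6, the central carbon of the ketene unit, with the oxygen at the chain's end. The product is drawn with a defined geometry at C3-C4: the methoxy oxygen is cis to C2 and trans to the furan ring.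

Counted from the minimum at the reactant end of the path, the energies are electronic, at B3LYP-D3(BJ)/def2-SVP in the gas phase; how far a bond has come is measured by the share made of its change in Wiberg bond order from end to end of the path. The step has a barrier of 31.8 kcal/mol and a reaction energy of -0.1 kcal/mol. The saddle point has C6-C4 at 2.13 Å (bond order 0.40). The 632 steps of its class, computed alike, have a median of 59% for how far the breaking bond has come at the saddle point, and eight of ten lie between 56% and 63%; here it is 57%: this step lies at the lower edge of that span, within a point of its end. These steps split at their median reaction energy, -1.5 kcal/mol: the half with the lower reaction energies has its saddle points at a median of 58%, the other half at 60%: in this class the bonds have come less far at the saddle points of the steps with the lower reaction energies; this step is of the half with the higher reaction energies. Beside two other classes computed alike, from the most downhill on, each with its median reaction energy and the median of how far the bonds have come at its saddle points: an addition of a singlet carbene to an alkyne (a cyclopropene forms), 45 steps: -66.8 kcal/mol, 26%; a Claisen-type [3,3]-sigmatropic rearrangement of an allyl vinyl or allyl aryl ether, sulfide or amine, 2,117 steps: -16.3 kcal/mol, 44%; this step's class, 632 steps: -1.5 kcal/mol, 59%. Eight of ten or more of the steps of this step's class keep within 4 points of its median; allow for as much on a next step of the class; less far the lower that next step's reaction energy.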